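Start with the bonds in `C[Si](C)(C)C[C:3]1=[CH:1][O:4][C:6]1(C)C>>C[Si](C)(C)C[C:3](=[C:6](C)C)[CH:1]=[O:4]`. O4-C6 breaks. O4-C1 rises to a double bond. C3-C6 rises to a double bond. C1-C3 drops to a single bond. The reactant holds a four-membered ring. The two methyl groups stay on C6, and the trimethylsilylmethyl group stays on C3. Read as drawn, the product has O4 on C1 alone, and C6 with its two methyl groups is doubly bonded to C3.

As drawn, from left to right, this step is a four-electron ring opening of a 2H-oxete.

I have this step's saddle point in front of me. How high is it? And what do I mean by high? Which kind of energy do I read, and from which zero do I count? I fix the convention now: barriers are counted from the reactant at its lowest located minimum; unless something else is named they are given in electronic energy, in the gas phase, at ωB97M-V/def2-TZVP//B3LYP-D3(BJ)/def2-SVP.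

My starting number for this step is a barrier in electronic energy above the reactant at its lowest located minimum at ωB97M-V/def2-TZVP//B3LYP-D3(BJ)/def2-SVP in the gas phase that comes to 29.7 kcal/mol. I keep the same saddle point through everything that comes. Only the kind of energy changes, one move at a time.

Zero-point energy is my next move. With it I get a barrier in electronic energy with zero-point energy above the reactant at its lowest located minimum at ωB97M-V/def2-TZVP//B3LYP-D3(BJ)/def2-SVP in the gas phase that comes to 27.9 kcal/mol. At B3LYP-D3(BJ)/def2-SVP in the gas phase, electronic energy with zero-point energy in place of electronic energy lowers the barrier, counted from the reactant at its lowest located minimum, by 1.8 kcal/mol.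

I make the next move along my list. The enthalpy of activation is the enthalpy of the transition state minus the enthalpy of the reactant. For this step I write down a barrier in enthalpy above the reactant at its lowest located minimum at ωB97M-V/def2-TZVP//B3LYP-D3(BJ)/def2-SVP in the gas phase that comes to 27.9 kcal/mol. At B3LYP-D3(BJ)/def2-SVP in the gas phase, enthalpy in place of electronic energy lowers the barrier, counted from the reactant at its lowest located minimum, by 1.8 kcal/mol.

Now free energy. I take the harmonic form to begin with, and I note a barrier in free energy (harmonic, 1 atm) above the reactant at its lowest located minimum at ωB97M-V/def2-TZVP//B3LYP-D3(BJ)/def2-SVP in the gas phase that comes to 28.3 kcal/mol. At B3LYP-D3(BJ)/def2-SVP in the gas phase, free energy (harmonic, 1 atm) in place of electronic energy lowers the barrier, counted from the reactant at its lowest located minimum, by 1.4 kcal/mol.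

What about the low modes? I treat them after Grimme and get a barrier in free energy (low modes after Grimme, 1 atm) above the reactant at its lowest located minimum at ωB97M-V/def2-TZVP//B3LYP-D3(BJ)/def2-SVP in the gas phase that comes to 28.1 kcal/mol. At B3LYP-D3(BJ)/def2-SVP in the gas phase, free energy (low modes after Grimme, 1 atm) in place of electronic energy lowers the barrier, counted from the reactant at its lowest located minimum, by 1.6 kcal/mol.

The standard state is the last move on this list. The harmonic form at the molar standard gives a barrier in free energy (harmonic, 1 M) above the reactant at its lowest located minimum at ωB97M-V/def2-TZVP//B3LYP-D3(BJ)/def2-SVP in the gas phase that comes to 28.3 kcal/mol. The Grimme treatment at the molar standard gives a barrier in free energy (low modes after Grimme, 1 M) above the reactant at its lowest located minimum at ωB97M-V/def2-TZVP//B3LYP-D3(BJ)/def2-SVP in the gas phase that comes to 28.1 kcal/mol.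

From where am I counting? So far, from the reactant at its lowest located minimum. There is one molecule here, with no partner, and no complex enters. The path also ends in a minimum on the reactant side, and that is a starting point of its own. Counted from there, the calculation has a barrier in electronic energy above the minimum at the reactant end of the path at ωB97M-V/def2-TZVP//B3LYP-D3(BJ)/def2-SVP in the gas phase that comes to 29.6 kcal/mol.

Where does the step lead? I turn to the product end of the path.

The step has a reaction energy in electronic energy between the minima at the two ends of the path at ωB97M-V/def2-TZVP//B3LYP-D3(BJ)/def2-SVP in the gas phase that comes to -18.8 kcal/mol.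

The step also has a reaction energy in electronic energy between the minima at the two ends of the path at B3LYP-D3(BJ)/def2-SVP in the gas phase that comes to -23.8 kcal/mol.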